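`COC(=O)[C:4]1=[C:8](c2ccccc2F)[CH2:3][N:9]=[N:5][CH2:6]1`

Let us read the board: the ester group sits on C4, the fluorophenyl ring sits on C8, and a double bond joins those two carbons. Each of them has a methylene neighbour, C3 beside C8 and C6 beside C4. C3 is bonded to N9, C6 is bonded to N5, and a double bond joins N9 and N5. We count six atoms in the ring. We draw the step as `COC(=O)[C:4]1=[C:8](c2ccccc2F)[CH2:3][N:9]=[N:5][CH2:6]1>>COC(=O)[C:4]([C:8](c1ccccc1F)=[CH2:3])=[CH2:6].[N:9]#[N:5]`. The step drawn here, read from left to right, is a retro-Diels-Alder loss of dinitrogen from a 3,6-dihydropyridazine to a diene. C3-N9 and C6-N5 break. C3-C8 rises to a double bond, C4-C6 rises to a double bond, C8-C4 drops to a single bond, and N5-N9 rises to a triple bond.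

What would a forecaster make of this? The forecaster reasoned that six electrons would move in a cycle through a single transition state with no intermediate. The forecaster argued that dinitrogen would be so stable a fragment that the driving force would be very large. With so large a driving force, the transition state should be early and should resemble the reactant. The forecaster inferred a figure for the barrier from the two ordinary single bonds that would have to break. The forecaster reasoned that loosening C6-N5 would build double-bond character between C4 and C6. The forecaster thought the ester group on C4 would stabilise the delocalization spreading over C6, C4 and C8, which is probably mistaken, since C4 is the middle carbon of that allyl unit, where an ester gives little stabilisation. It thought the ring on C8 would be twisted by its fluorine and would conjugate less well. It expected C6-N5 to run slightly ahead of C3-N9.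

Now we walk the path from the reactant end. For the energies on our board, energies are given in electronic energy at B3LYP-D3(BJ)/def2-SVP in the gas phase, unless something else is named, and a barrier is counted from the minimum at the reactant end of the path. For the bonds, by bond order is meant the Wiberg bond order in the IAO basis, by charge the IAO charge. Take the two carbon-nitrogen bonds, C3-N9 and C6-N5: at 1% of the stretch of the path in which the bonds change the electronic energy at B3LYP-D3(BJ)/def2-SVP in the gas phase is 2.7 kcal/mol above the minimum at the reactant end of the path, with C3-N9 at 1.58 Å (bond order 0.89), C6-N5 at 1.54 Å (0.91).

Where does the transition state lie? The transition state lies at 30% of the stretch of the path in which the bonds change. The blind forecast that the transition state would be early does not hold: judged by how far the bond changes have come, the transition state is central. The climb to that saddle point comes out as a barrier of 11.4 kcal/mol in electronic energy above the minimum at the reactant end of the path at B3LYP-D3(BJ)/def2-SVP in the gas phase. Beside it we write a barrier of 14.0 kcal/mol in electronic energy above the minimum at the reactant end of the path at ωB97M-V/def2-TZVP//B3LYP-D3(BJ)/def2-SVP in the gas phase. For the height, the blind forecast of 28.0 kcal/mol for the barrier in electronic energy above the minimum at the reactant end of the path at B3LYP-D3(BJ)/def2-SVP in the gas phase lies 16.6 kcal/mol over the calculated value. The shape of the path: the blind forecast that the path would run in one stage holds: the path has a single stage.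

Do C3-N9 and C6-N5 change together or one after the other? C3-N9 reaches half of its change at 33% of the stretch of the path in which the bonds change, and C6-N5 reaches half of its change at 38% of that stretch. The blind forecast that C6-N5 would change before C3-N9 along the path stays open: the calculation does not settle it.

Once more we look at C3-N9 and C6-N5: at 96% of the stretch of the path in which the bonds change the electronic energy at B3LYP-D3(BJ)/def2-SVP in the gas phase is 16.4 kcal/mol below the minimum at the reactant end of the path, with C3-N9 at 2.54 Å (bond order 0.05), C6-N5 at 2.48 Å (0.06). At 96% of that stretch the path is not yet at its end: the energy there lies 14.3 kcal/mol above the minimum at the product end of the path. For the whole step we have a -30.7 kcal/mol reaction energy in electronic energy between the minima at the two ends of the path at B3LYP-D3(BJ)/def2-SVP in the gas phase. B3LYP-D3(BJ)/def2-SVP puts this step's reaction energy too high: on the same geometries ωB97M-V/def2-TZVP gives -35.9 kcal/mol.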